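Two bonds have to be made in `Fc1ccc([N:5]=[N+:1]=[N-:7])cc1.CC(=O)[C:8](C)=[CH2:9]>>CC(=O)[C@@:8]1(C)[N:7]=[N:1][N:5](c2ccc(F)cc2)[CH2:9]1`: N5-C9 and N7-C8. No bond is drawn as lost outright, but C9-C8 drops to a single bond and N5-N1 drops to a single bond, and the product `CC(=O)[C@:8]1(C)[CH2:9][N:5](c2ccc(F)cc2)[N:1]=[N:7]1` carries a five-membered ring built from three nitrogens and two carbons. The alkene partner `[CH2:9]=[C:8](C)C(C)=O`, with a methyl group and an acetyl group on C8 and a methylene end at C9, is common to both reactions. The one change sits on the other partner: `[N-:7]=[N+:1]=[N:5]c1ccc(F)cc1` carries the 4-fluorophenyl group on N5, and `CC(C)[N:5]=[N+:1]=[N-:7]` carries the isopropyl group there. N5 is an atom that gains a bond, so the change stands directly on a reacting atom, while N7 lies at the other end of the nitrogen chain. What happens to the barrier when one group replaces the other? What happens at each of the two new bonds, and what happens at the end of the path?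

What follows is electronic energy at ωB97M-V/def2-TZVP on geometries from B3LYP-D3(BJ)/def2-SVP in the gas phase, with each barrier counted from the separated molecules, wherever nothing else is named. In the calculation, from the 4-fluorophenyl member to the isopropyl member the barrier in electronic energy above the separated molecules at ωB97M-V/def2-TZVP//B3LYP-D3(BJ)/def2-SVP in the gas phase goes down by 2.3 kcal/mol, from 17.9 kcal/mol to 15.6 kcal/mol.

Now the transition state of each member. Each has the reacting atoms in a ring of five atoms, and each is s-cis, with the oxygen of the carbonyl group on C8 on the same side of its bond to C8 as the double bond C9-C8. Bond orders are Wiberg bond orders in the IAO basis, at B3LYP-D3(BJ)/def2-SVP. As computed, the transition state is early in both members. The bond to ask about at the changed group is N5-C9, and the next one is N7-C8. For these two bonds, the two members are about the same in the mean share of their change in bond order that the two forming bonds have made, the share of its change in bond order that N5-C9 has made and the share of its change in bond order that N7-C8 has made, all at the transition state.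

How evenly do the two bonds change? Here the calculation sets the members apart: the synchronicity at the transition state of the isopropyl member, 0.81, is smaller than that at the transition state of the 4-fluorophenyl member, 0.90.

The path ends at the ring of `CC(=O)[C@]1(C)CN(c2ccc(F)cc2)N=N1` and of `CC(=O)[C@]1(C)CN(C(C)C)N=N1`, and the reaction energy in electronic energy between the separate, relaxed molecules of the two sides at ωB97M-V/def2-TZVP//B3LYP-D3(BJ)/def2-SVP in the gas phase for the 4-fluorophenyl member, -29.8 kcal/mol, and that for the isopropyl member, -29.6 kcal/mol, are about the same.

A second pair of barriers stands beside the first: the barrier in electronic energy above the separated molecules at B3LYP-D3(BJ)/def2-SVP in the gas phase for the isopropyl member, 9.1 kcal/mol, is lower than that for the 4-fluorophenyl member, 11.7 kcal/mol.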